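Notes to self on a fork between two ring closures. Both paths start from the same two molecules, `[S-:3][N+:7]#[C:9]c1ccccc1` and `[CH2:5]=[CH:6]C1CC1`, and both end in a five-membered ring with one sulfur and one nitrogen in it. In the sulfur compound, C9 carries the phenyl ring, N7 carries a formal plus charge and S3 a formal minus charge. In the alkene, C6 carries the cyclopropyl group and C5 is the bare methylene end of the double bond. C9 and S3 are the two ends that have to bind, and C5 and C6 are the two carbons on offer. Some things are common to both paths whichever way round the alkene goes: C5-C6 drops to a single bond, and C9-N7 is drawn triple at the start and double in the ring. The cyclopropyl ring and the phenyl ring stay intact as drawn.

The fork is only about orientation. Here is the substituted carbon at sulfur path: `c1ccc([C:9]#[N+:7][S-:3])cc1.C1CC1[CH:6]=[CH2:5]>>c1ccc([C:9]2=[N:7][S:3][C@@H:6](C3CC3)[CH2:5]2)cc1`. The new bonds are C9-C5 and S3-C6, which puts the cyclopropyl-bearing carbon on sulfur and the methylene carbon on C9. The substituted carbon at carbon path swaps the pairing: `c1ccc([C:9]#[N+:7][S-:3])cc1.C1CC1[CH:6]=[CH2:5]>>c1ccc([C:9]2=[N:7][S:3][CH2:5][C@H:6]2C2CC2)cc1`. The new bonds there are C9-C6 and S3-C5, and the cyclopropyl group stands on the ring carbon next to C9. The two products are isomers, with the same atoms and the same ring size.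

Questions to keep in mind: how far have the new bonds come at each transition state? How high does each barrier stand? Do the two saddle points differ in how evenly they build their pair of bonds? And how do the two products compare in energy?

For any talk of progress along a bond, the bond orders are of Wiberg's kind, in the IAO basis, at B3LYP-D3(BJ)/def2-SVP. Start with the substituted carbon at sulfur path and its two new bonds: C9-C5 has made 30% of its change in bond order at the transition state of the substituted carbon at sulfur path, and S3-C6 has made 23% of its change in bond order. Taking that pair as one, on average the two forming bonds stand at 26% of their change in bond order.

Now the substituted carbon at carbon path, with its other pairing of atoms: C9-C6 has made 30% of its change in bond order at the transition state of the substituted carbon at carbon path, and S3-C5 has made 30% of its change in bond order. Comparing the two bonds on this path directly, at the transition state of the substituted carbon at carbon path, C9-C6 and S3-C5 are about equally far along. For the pair as one, on average the two forming bonds stand at 30% of their change in bond order at the transition state of the substituted carbon at carbon path.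

Next come the heights of the two saddle points. Convention for everything below: the level is ωB97M-V/def2-TZVP//B3LYP-D3(BJ)/def2-SVP in the gas phase, the energies are given in electronic energy and a barrier is counted from the separated molecules, unless something else is named. For the two saddle points of this fork, from the substituted carbon at carbon path to the substituted carbon at sulfur path the barrier in electronic energy above the separated molecules at ωB97M-V/def2-TZVP//B3LYP-D3(BJ)/def2-SVP in the gas phase goes down by 1.2 kcal/mol, from 10.8 kcal/mol to 9.6 kcal/mol. On the verdict between them, the substituted carbon at sulfur path is favoured over the substituted carbon at carbon path, of the paths computed.

What sets the two transition states apart? One question at a time. How far has each come overall? The mean share of their change in bond order that the two forming bonds have made at the transition state of the substituted carbon at carbon path, 30%, and that at the transition state of the substituted carbon at sulfur path, 26%, are about the same. Where do they stand along their paths? The transition state is early in both paths. How evenly is each pair of bonds built? The synchronicity at the transition state of the substituted carbon at sulfur path, 0.86, is smaller than that at the transition state of the substituted carbon at carbon path, 1.00.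

And the two rings once closed? The reaction energy in electronic energy between the separate, relaxed molecules of the two sides at ωB97M-V/def2-TZVP//B3LYP-D3(BJ)/def2-SVP in the gas phase on the substituted carbon at carbon path, -50.6 kcal/mol, is higher than that on the substituted carbon at sulfur path, -52.0 kcal/mol.

One more look at the two barriers, for the level that built the geometries: the barrier in electronic energy above the separated molecules at B3LYP-D3(BJ)/def2-SVP in the gas phase on the substituted carbon at carbon path, 7.0 kcal/mol, is higher than that on the substituted carbon at sulfur path, 4.6 kcal/mol.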